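Reading `C/[CH:7]=[N+:2](/C)[O-:5].C[C:9](C)=[CH:6]C(=O)C(F)(F)F>>C[C@H:7]1[N:2](C)[O:5][C@H:6](C(=O)C(F)(F)F)[C:9]1(C)C` from the left: C7 carries one methyl group and one hydrogen and is double-bonded to N2, which holds a second methyl group and O5, with the formal plus on N2 and the formal minus on O5. On the other molecule, C9 carries two methyl groups, and its double-bond neighbour C6 carries one hydrogen and the trifluoroacetyl group. The step drawn here, read from left to right, is a 1,3-dipolar cycloaddition of a nitrone to an alkene. New bonds C7-C9 and O5-C6 form in this step, while C7-N2 and C9-C6 each drop to a single bond. The product `C[C@H]1N(C)O[C@H](C(=O)C(F)(F)F)C1(C)C` is a five-membered ring.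

What to expect from the drawing alone? The forecaster reasoned that the trifluoromethyl ketone would pull electron density out of the alkene and make C9 the site for attack by C7. It thought the two methyl groups on C9 would get in the way of the new carbon-carbon bond. The forecaster concluded that the barrier would reflect both the activated alkene and the hindered C9. On the energy of the whole step, the forecaster reasoned that trading two pi bonds for two sigma bonds would release energy. It expected the lost conjugation between alkene and ketone, and the new quaternary centre, to give some of that back.

So how high is the climb? The saddle point to look at is endo, with the carbonyl of the trifluoroacetyl group s-cis to the reacting C9-C6 double bond. What follows is electronic energy at ωB97M-V/def2-TZVP on geometries from B3LYP-D3(BJ)/def2-SVP in the gas phase, with each barrier counted from the separated molecules, wherever nothing else is named. The climb to it comes out as a barrier of 16.0 kcal/mol at ωB97M-V/def2-TZVP//B3LYP-D3(BJ)/def2-SVP in the gas phase, in electronic energy, above the separated molecules. The blind forecast of 14.0 kcal/mol for the barrier in electronic energy above the separated molecules at ωB97M-V/def2-TZVP//B3LYP-D3(BJ)/def2-SVP in the gas phase turned out 2.0 kcal/mol too low, which counts as a hit.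

Now the same geometries at other levels. The barrier in electronic energy above the separated molecules in the gas phase, always with the saddle point and the minima on both sides as optimised at B3LYP-D3(BJ)/def2-SVP, comes to 9.3 kcal/mol at B3LYP-D3(BJ)/def2-SVP, 20.6 kcal/mol at B3LYP/6-31G(d), 16.5 kcal/mol at B3LYP-D3(BJ)/def2-TZVP, 7.5 kcal/mol at PBE0-D3(BJ)/def2-SVP and 16.0 kcal/mol at ωB97M-V/def2-TZVP. The level that supplied the geometries is my reference for the shifts. From B3LYP-D3(BJ)/def2-SVP to B3LYP-D3(BJ)/def2-TZVP//B3LYP-D3(BJ)/def2-SVP the barrier, counted from the separated molecules, rises by 7.2 kcal/mol; both barriers are in electronic energy in the gas phase. Next, from B3LYP-D3(BJ)/def2-SVP to B3LYP/6-31G(d)//B3LYP-D3(BJ)/def2-SVP the barrier, counted from the separated molecules, rises by 11.3 kcal/mol; both barriers are in electronic energy in the gas phase. Then, for the other functional, from B3LYP-D3(BJ)/def2-SVP to PBE0-D3(BJ)/def2-SVP//B3LYP-D3(BJ)/def2-SVP the barrier, counted from the separated molecules, falls by 1.8 kcal/mol; both barriers are in electronic energy in the gas phase.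

Where does the step lead? The two sides show a reaction energy of -25.9 kcal/mol at ωB97M-V/def2-TZVP//B3LYP-D3(BJ)/def2-SVP in the gas phase, in electronic energy, between the separate, relaxed molecules of the two sides. The blind forecast of -26.0 kcal/mol for the reaction energy in electronic energy between the separate, relaxed molecules of the two sides at ωB97M-V/def2-TZVP//B3LYP-D3(BJ)/def2-SVP in the gas phase turned out 0.1 kcal/mol too low, which counts as a hit. The path has a reaction energy of -17.1 kcal/mol at ωB97M-V/def2-TZVP//B3LYP-D3(BJ)/def2-SVP in the gas phase, in electronic energy, between the minima at the two ends of the path. The same path also has a reaction energy of -8.4 kcal/mol at B3LYP-D3(BJ)/def2-SVP in the gas phase, in electronic energy, between the minima at the two ends of the path.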